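Start at the reactant end of the path, where every bond stands as drawn: `CC(N)(C[CH2:1][CH2:8][NH2:3])[C:9](O)=[O:6]>>CC1(N)C[CH2:1][C:9]1(O)[OH:6].[NH:3]=[CH2:8]`. Take nothing on trust beyond what those structures show. C9 is the acid carbon, bearing a hydroxyl group and the doubly bonded O6. The quaternary carbon next to it also holds a methyl group and an amino group, and from it a chain runs through a methylene group to C1, then C8, then N3, which carries H3. On the product side C1 is bonded to C9, so a four-membered ring closes, and C8 stays with N3 in `[CH2:8]=[NH:3]`. Two bonds form, C1-C9 and O6-H3. Two break, C8-C1 and N3-H3. C8-N3 rises to a double bond, and C9-O6 drops to a single bond. H3 crosses from N3 to O6 in the same step. At the transition state the reacting atoms form a ring of six atoms: C1, C8, N3, H3, O6 and C9. In the calculation, the path runs in one stage.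

A sceptic asks what is being counted. What follows is electronic energy at B3LYP-D3(BJ)/def2-SVP in the gas phase wherever nothing else is named, with each barrier counted from the minimum at the reactant end of the path. Charges are IAO charges and bond orders are Wiberg bond orders in the IAO basis.

Take C8-C1 and C1-C9: what length and bond order does each have partway up? 25% into the stretch of the path in which the bonds change, the electronic energy at B3LYP-D3(BJ)/def2-SVP in the gas phase stands at 51.8 kcal/mol above the minimum at the reactant end of the path; C1-C9 is 2.46 Å long (bond order 0.05), O6-H3 is 1.78 Å long (0.07), C8-C1 is 2.11 Å long (0.76), N3-H3 is 1.02 Å long (0.84).

Where along the path does the transition state lie, with C1 caught between C8 and C9? The transition state comes at 66% of the stretch of the path in which the bonds change, and judged by how far the bond changes have come, the transition state is central. What do C1 and H3 show at that saddle point? 66% into the stretch of the path in which the bonds change, the electronic energy at B3LYP-D3(BJ)/def2-SVP in the gas phase stands at 80.1 kcal/mol above the minimum at the reactant end of the path; C1-C9 is 2.01 Å long (bond order 0.54), O6-H3 is 1.38 Å long (0.27), C8-C1 is 2.46 Å long (0.25), N3-H3 is 1.13 Å long (0.61). At 66% of that stretch the path is not yet at its end: the energy there lies 42.0 kcal/mol above the minimum at the product end of the path. The calculation gives a reaction energy of 38.1 kcal/mol in electronic energy between the minima at the two ends of the path at B3LYP-D3(BJ)/def2-SVP in the gas phase.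

How high must the path reach? For that the computed profile offers a barrier in electronic energy above the minimum at the reactant end of the path at B3LYP-D3(BJ)/def2-SVP in the gas phase that comes to 80.1 kcal/mol. Beside it stands a barrier in electronic energy above the minimum at the reactant end of the path at ωB97M-V/def2-TZVP//B3LYP-D3(BJ)/def2-SVP in the gas phase that comes to 84.9 kcal/mol.

Does C8-C1 change together with the two bonds to H3, or one after the other? Along the path C8-C1 changes before O6-H3, and along the path N3-H3 lags behind C8-C1. Where on the path does each of these three bonds pass the midpoint of its change? C8-C1 reaches half of its change at 50% of the stretch of the path in which the bonds change, O6-H3 reaches half of its change at 71% of that stretch, and N3-H3 reaches half of its change at 71% of that stretch. And how do the two bonds to H3 stand against each other at the saddle point? At the transition state, N3-H3 and O6-H3 are about equally far along. How do they stand against the new C1-C9? At the transition state, O6-H3 is less advanced than C1-C9, and at the transition state, N3-H3 is less advanced than C1-C9.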